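Student: How do I work through this step from the structures alone?

Tutor: Which atoms of the two molecules end up joined, and how high is the barrier on the way there? Begin with the drawing, because everything else comes from it: `C/[CH:9]=[N+:3]1\CCC(=O)[N-:2]1.C[N:5]=[CH2:7]>>C[C@H:9]1[N:3]2CCC(=O)[N:2]2[CH2:7][N:5]1C`.

As drawn, from left to right, this step is a 1,3-dipolar cycloaddition of an azomethine imine to an imine.

Partner A is `C/[CH:9]=[N+:3]1\CCC(=O)[N-:2]1`, which bears N2, N3 and C9, and partner B is `[CH2:7]=[N:5]C`, which bears N5 and C7. Partner A holds a five-membered ring with its two nitrogens side by side. In the drawing, N3 carries the formal positive charge and N2 the formal negative one. N2 is bonded to the carbonyl carbon of the ring, and C9 bears a methyl group and one hydrogen. In partner B, N5 bears a methyl group and C7 is a methylene end.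

Now compare the two sides. Two bonds form, C9-N5 and N2-C7, and a second five-membered ring closes onto the first. C9-N3 drops to a single bond, and so does N5-C7. That leaves several open questions. How long are the new bonds at the transition state? How far has each one come? Does charge pass between the partners?

Take the lengths. The optimised structure has 2.00 Å for C9-N5 and 2.11 Å for N2-C7 at the transition state. For comparison, the product has C9-N5 at 1.47 Å at the product end of the path and N2-C7 at 1.45 Å.

To ask how far each bond has come, note that the bond orders are of Wiberg's kind, in the IAO basis and the charges are IAO charges, at B3LYP-D3(BJ)/def2-SVP. The saddle point has a bond order of 0.43 for C9-N5 at the transition state and a bond order of 0.37 for N2-C7. The two bonds that are double in the drawing stand at a bond order of 1.34 for C9-N3 and a bond order of 1.52 for N5-C7. On average the two forming bonds stand at 41% of their change in bond order. Where does that place the saddle point between the two ends? This is a central transition state.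

And the charge? The saddle point carries a net charge of 0.02 e on partner A at the transition state and a net charge of -0.02 e on partner B at the transition state.

Now we can turn to the energies. Unless something else is named, barriers are counted from the separated molecules and given in free energy (harmonic, 1 atm), in the gas phase, at ωB97X-D/def2-SVP//B3LYP-D3(BJ)/def2-SVP. The path computed for this step runs through the exo saddle point. For this step, the calculation gives a barrier that comes to 20.4 kcal/mol above the separated molecules, in free energy (harmonic, 1 atm) at ωB97X-D/def2-SVP//B3LYP-D3(BJ)/def2-SVP in the gas phase.

What does it cost to bend each partner into shape? The electronic distortion energy of partner A at B3LYP-D3(BJ)/def2-SVP in the gas phase, 17.3 kcal/mol, is larger than that of partner B, 7.5 kcal/mol. How does that bending cost meet the attraction between the partners? The 17.3 kcal/mol of electronic energy to distort partner A, the 7.5 kcal/mol of electronic energy to distort partner B and the electronic interaction energy of -20.7 kcal/mol between them add up to the barrier of 4.1 kcal/mol in electronic energy above the separated molecules at B3LYP-D3(BJ)/def2-SVP in the gas phase.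

Where does the step end? It ends with a -22.7 kcal/mol reaction energy between the separate, relaxed molecules of the two sides, in free energy (harmonic, 1 atm) at ωB97X-D/def2-SVP//B3LYP-D3(BJ)/def2-SVP in the gas phase.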